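`C[Si](C)(C)[CH:3]=[N+:9]=[N-:2].FC(F)[C:7]#[CH:5]>>C[Si](C)(C)[C@@H:3]1[N:9]=[N:2][CH:5]=[C:7]1C(F)F`

`C[Si](C)(C)[CH:3]=[N+:9]=[N-:2].N#CC[C:7]#[CH:5]>>C[Si](C)(C)[C@@H:3]1[N:9]=[N:2][CH:5]=[C:7]1CC#N`

The pair shown is made of two reactions of a single class: from left to right as drawn, a 1,3-dipolar cycloaddition of a diazo compound to an alkyne each time.

The difluoromethyl member and the cyanomethyl member share their diazo compound: on the left-hand side of each, C3 carries a trimethylsilyl group and a hydrogen and is joined to N9, which is joined to the terminal N2. The second molecule on that side is an alkyne with a triple bond between C7 and C5, where C5 carries a hydrogen and C7 carries the group that differs. The right-hand side of each is one molecule with a ring of five atoms: C3, N9, N2, C5 and C7. It has two bonds that the left-hand side lacks, C3-C7 and N2-C5. C3-N9, a double bond on the left-hand side, is a single bond on the right-hand side; C7-C5, a triple bond on the left-hand side, is a double bond on the right-hand side. The formal charges on N9 and N2 are gone. The one changed group is the difluoromethyl group of the difluoromethyl member, which the cyanomethyl member replaces by a cyanomethyl group. On both sides this group is bonded directly to C7, an atom whose bonds change, and in the cyanomethyl group a methylene carbon stands between C7 and the cyano group.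

Right-hand side less left-hand side, taken between the separate, relaxed molecules of the two sides: that is either member's reaction energy; structures are not part of the comparison: reactants and products are those optimised at B3LYP-D3(BJ)/def2-SVP for both levels; neither the kind of energy nor the medium changes: each number is an electronic reaction energy in the gas phase; lower means further towards the negative; at 1.0 kcal/mol or less apart, two reaction energies are too close to call. Taken at B3LYP-D3(BJ)/def2-SVP, the reaction energy is -62.7 kcal/mol in the difluoromethyl member's case and -58.4 kcal/mol in the cyanomethyl member's, so that the difluoromethyl member lies 4.3 kcal/mol lower. The reaction energies at ωB97M-V/def2-TZVP are -61.7 kcal/mol (the difluoromethyl member) and -59.0 kcal/mol (the cyanomethyl member); the difluoromethyl member's reaction energy is the lower of the two, by 2.7 kcal/mol. Run the cyanomethyl member's reaction forwards and the difluoromethyl member's backwards, on paper: the energy of that exchange is the cyanomethyl member's reaction energy less the difluoromethyl member's. The difluoromethyl member's reaction energy shifts by +1.0 kcal/mol between B3LYP-D3(BJ)/def2-SVP and ωB97M-V/def2-TZVP; the cyanomethyl member's shifts by -0.6 kcal/mol: the difference goes from +4.3 kcal/mol to +2.7 kcal/mol, a change of 1.6 kcal/mol. The count for this class covers 329 pairs built from 315 reactions: by size, reaction energies shift by 2.5 kcal/mol in the median and differences change by 0.5 kcal/mol; eight in ten differences change by no more than 1.6 kcal/mol; 261 pairs can be ranked at B3LYP-D3(BJ)/def2-SVP, and at ωB97M-V/def2-TZVP the ranking is unchanged in 236, reversed in 6 and lost, as too close, in 19; this pair is part of that count. In the case of one more pair from this class, take the difference as it stands at B3LYP-D3(BJ)/def2-SVP and use that value at ωB97M-V/def2-TZVP: eight pairs out of ten stay within 1.6 kcal/mol; the ranking is kept in 236 of 261 ranked pairs; one reaction energy alone shifts by 2.5 kcal/mol in the median, at least double the 0.5 kcal/mol of a difference; what is measured is the change of level, not the error of either level. Held against that rule, this pair's difference changes by 1.6 kcal/mol, within the rule's 1.6 kcal/mol; at B3LYP-D3(BJ)/def2-SVP as at ωB97M-V/def2-TZVP, the lower reaction energy belongs to the difluoromethyl member.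

How often such an estimate holds was counted on some computed cases of the class; for further cases it may hold less often.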